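What did the forecaster have in front of it? I start there. It had the two drawn molecules, the product, the list of bonds that change, and the questions. It had no energy, no length, no bond order.

I read the same drawings. Partner A is `C=C[C:4](=[N+:8]=[N-:5])C(=O)OC`, which bears C4, N5 and N8, and partner B is `[CH:3]#[C:6]C(F)(F)F`, which bears C3 and C6. The whole step is `C=C[C:4](C(=O)OC)=[N+:8]=[N-:5].FC(F)(F)[C:6]#[CH:3]>>C=C[C@@:4]1(C(=O)OC)[N:8]=[N:5][C:6](C(F)(F)F)=[CH:3]1`. C4 carries a vinyl group and a methyl ester group. C4 is joined to N8, and N8 to the terminal N5. On the other molecule C3 bears the hydrogen and C6 bears the trifluoromethyl group. The product is `C=C[C@:4]1(C(=O)OC)[CH:3]=[C:6](C(F)(F)F)[N:5]=[N:8]1`, a ring of five atoms as drawn. To get there, C4-C3 forms. N5-C6 forms as well. C4-N8 drops to a single bond, and C3-C6 drops from a triple to a double bond. That much anyone can read.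

Now the forecaster's reasoning, in brief. The forecaster reasoned that C4 was the nucleophilic end of the three-atom unit. It thought the ester group would temper this but would leave it in place. The forecaster argued that the trifluoromethyl group pulled density toward C6, so that C3 should be the electrophilic carbon. It therefore expected the carbon-carbon contact to be the tighter one at the saddle point. It expected the nitrogen-carbon contact to be distinctly longer. For the barrier, the forecaster assumed a moderate electronic cost. It reasoned that the meeting of two molecules would add an entropy penalty on top. The forecaster pictured both new bonds still long and the pi bonds only slightly stretched, so the transition state should lie early.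

Now I turn to the calculation.

Geometry comes before anything else. The reacting atoms form a ring of five atoms at the saddle point, with the ester carbonyl group s-trans to the reacting C4-N8 double bond. The optimised saddle point has a C4-C3 distance of 2.22 Å at the transition state. The forecast of 2.25 Å for C4-C3 is 0.03 Å longer than the calculated value and counts as a hit. Next the nitrogen side, where I find an N5-C6 distance of 2.20 Å. On that second distance, the forecast of 2.65 Å for N5-C6 is 0.45 Å longer than the calculated value.

How far have the bonds come? I need a convention here: the bond orders are of Wiberg's kind, in the IAO basis and the charges are IAO charges, at B3LYP-D3(BJ)/def2-SVP. In the calculation, C4-C3 stands at 31% of its change in bond order at the transition state, and N5-C6 stands at 27% of its change in bond order. Over the pair, the two forming bonds have made 29% of their change in bond order on average. I also note a synchronicity of 0.93 at the transition state, and the path runs in one stage. Where on the path does the saddle point sit? The blind forecast that the transition state would be early holds: the transition state is early.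

What does the approach cost each molecule? Energies begin here, and I fix the terms once: the level is ωB97M-V/def2-TZVP//B3LYP-D3(BJ)/def2-SVP in the gas phase and the energies are given in free energy (low modes after Grimme, 1 atm), unless something else is named; a barrier is counted from the separated molecules. The split of the electronic barrier is plain: the 19.9 kcal/mol of electronic energy to distort partner A, the 10.0 kcal/mol of electronic energy to distort partner B and the electronic interaction energy of -17.5 kcal/mol between them add up to the barrier of 12.4 kcal/mol in electronic energy above the separated molecules at B3LYP-D3(BJ)/def2-SVP in the gas phase.

One more look at the electrons. Between the two molecules, partner A has given up 0.12 e of charge at the transition state.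

Does a medium matter? With the polar one, going from the gas phase to the SMD (solvation model based on density) continuum model of acetonitrile at B3LYP-D3(BJ)/def2-SVP, in electronic energy, moves the barrier, counted from the separated molecules, by 0.1 kcal/mol, which counts as about the same.

Where does the step end? The computed balance is a -28.7 kcal/mol reaction energy in free energy (low modes after Grimme, 1 atm) between the separate, relaxed molecules of the two sides at ωB97M-V/def2-TZVP//B3LYP-D3(BJ)/def2-SVP in the gas phase.

Now the height itself. The calculation arrives at a barrier in free energy (low modes after Grimme, 1 atm) above the separated molecules at ωB97M-V/def2-TZVP//B3LYP-D3(BJ)/def2-SVP in the gas phase that comes to 29.3 kcal/mol. Against this number, the blind forecast of 26.0 kcal/mol for the barrier in free energy (low modes after Grimme, 1 atm) above the separated molecules at ωB97M-V/def2-TZVP//B3LYP-D3(BJ)/def2-SVP in the gas phase lies 3.3 kcal/mol under the calculated value.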